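Take the reaction as drawn, and begin with what sits on and next to the reacting atoms: `COC(=O)OC[CH2:2][N+:9]#[C-:3]>>COC(=O)OC[CH2:2][C:3]#[N:9]`. As drawn, from left to right, this step is a rearrangement of an isocyanide to a nitrile.

What do you see at the reacting end of the reactant? Three labelled atoms. C2 is a methylene carbon: it bears two hydrogens, and its other two neighbours are N9 and an unlabelled methylene carbon, which carries an oxygen of a methyl carbonate group. N9 has a formal positive charge and two neighbours, C2 and C3, and a triple bond joins it to C3. C3 stands at the end of the chain: it has a formal negative charge, N9 is its one neighbour, and it bears no hydrogen and no other group.

And the rest of the molecule? Read the chain away from C2: the unlabelled methylene, an oxygen, a carbonyl carbon with its double-bonded oxygen, a second single-bonded oxygen, and a methyl group at the end. None of these atoms carries a label, and each has the same neighbours on both sides of the arrow. Count the atoms on the two sides and you find the same set, so the two structures are isomers.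

Which bonds change? Two, and you can read them off the labels. C2-N9 breaks. C2-C3 forms. The drawing holds one molecule on each side, with no partner.

What is new in the product? C2 now bears C3 in place of N9, C3 has C2 and N9 as its two neighbours, N9 is the new end of the chain, and neither atom has a formal charge. The triple bond between N9 and C3 stands in both structures.

In this class one molecule passes through the saddle point; level, geometries and harmonic frequencies: B3LYP-D3(BJ)/def2-SVP, gas phase; both barriers count from the reactant at its lowest located minimum. Vibrations keep half a quantum each even at absolute zero: the zero-point energy; its change on the way to the saddle point goes into the barrier. The barrier goes from 43.8 kcal/mol in electronic energy to 41.9 kcal/mol with zero-point energy: by -1.9 kcal/mol. 192 reactions counted for the class: a median correction of -1.6 kcal/mol, four in five between -1.8 kcal/mol and -1.6 kcal/mol. For a further reaction of the class: its electronic barrier less 1.6 kcal/mol, margin 0.2 kcal/mol: enough in at least four of five counted reactions. What the median correction gives here, 42.2 kcal/mol, misses the computed 41.9 kcal/mol by 0.3 kcal/mol: outside the margin.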